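`CC1(O)[C:1](=O)[C:7]1(C)[N:9]=[O:3]`

Two bonds carry this step: C1-N9 forms and C1-C7 breaks. In the starting material `CC1(O)[C:1](=O)[C:7]1(C)[N:9]=[O:3]` the ketone carbon C1 and the carbon C7 are neighbours in a three-membered carbon ring, and C7 holds a methyl group and the nitroso group through N9. The carbonyl carbon moves from C7 onto the nitrogen next door. In the product `C[C@]1(O)[C:1](=O)[N+:9]([O-:3])=[C:7]1C` N9 stands in the ring between C1 and C7, so the ring now has four members. As drawn, C7-N9 rises to a double bond and N9-O3 drops to a single bond, with a formal positive charge on N9 and a formal negative charge on O3. The hydroxyl-bearing carbon keeps its methyl group and both of its ring bonds throughout.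

At the saddle point the reacting atoms C1, C7 and N9 form a ring of three atoms. The saddle point and the minima on both sides of it were optimised at B3LYP-D3(BJ)/def2-SVP in the gas phase. Every other level named below is a single point on those same structures.

That leaves the questions a bench chemist asks of any quoted barrier. How high is the climb for this shift of the carbonyl carbon? How much does the number move when the level changes and the structures stay as they are? Which way does it move?

A word on conventions comes before any number: energies are given in electronic energy at B3LYP-D3(BJ)/def2-SVP in the gas phase, unless something else is named, and a barrier is counted from the minimum at the reactant end of the path.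

The shifts come next, with the level closest in name taken as the opening case. The calculation gives that in electronic energy in the gas phase, the change from B3LYP-D3(BJ)/def2-SVP to B3LYP/def2-SVP//B3LYP-D3(BJ)/def2-SVP moves the barrier, counted from the minimum at the reactant end of the path, by 0.2 kcal/mol, which counts as about the same. For the remaining level the calculation gives that in electronic energy in the gas phase, the change from B3LYP-D3(BJ)/def2-SVP to M06-2X/def2-TZVP//B3LYP-D3(BJ)/def2-SVP raises the barrier, counted from the minimum at the reactant end of the path, by 2.3 kcal/mol.

Now the barriers themselves, in the same order of levels. According to the calculation, keeping the structures of the saddle point and of the minima on both sides as B3LYP-D3(BJ)/def2-SVP gave them, the barrier in electronic energy above the minimum at the reactant end of the path in the gas phase is 8.2 kcal/mol at B3LYP-D3(BJ)/def2-SVP, 7.9 kcal/mol at B3LYP/def2-SVP and 10.4 kcal/mol at M06-2X/def2-TZVP.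

The reaction energies belong in a paragraph of their own. At the geometry's own level the calculation gives a reaction energy of -33.6 kcal/mol in electronic energy between the minima at the two ends of the path at B3LYP-D3(BJ)/def2-SVP in the gas phase. The next level in the row yields a reaction energy of -34.1 kcal/mol in electronic energy between the minima at the two ends of the path at B3LYP/def2-SVP//B3LYP-D3(BJ)/def2-SVP in the gas phase. The closing entry from the calculation is a reaction energy of -32.1 kcal/mol in electronic energy between the minima at the two ends of the path at M06-2X/def2-TZVP//B3LYP-D3(BJ)/def2-SVP in the gas phase.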